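`[CH:7]#[N+:1][CH2-:2].C/[CH:9]=[CH:8]/C>>C[C@@H:9]1[CH:7]=[N:1][CH2:2][C@H:8]1C`

`[CH:7]#[N+:1][CH2-:2].CO/[CH:8]=[CH:9]/C>>CO[C@H:8]1[CH2:2][N:1]=[CH:7][C@@H:9]1C`

The two reactions shown share their class: either one, taken from left to right as drawn, is a 1,3-dipolar cycloaddition of a nitrile ylide to an alkene.

The single change between the two structures is the group on C8: the methyl member carries a methyl group there, the methoxy member a methoxy group, bonded through its oxygen. On the left-hand side of each reaction stand two separate molecules, the nitrile ylide and an alkene with its double bond between C9 and C8. On the right-hand side stands one molecule, a neutral five-membered ring that holds one nitrogen atom. In both members the right-hand side has two bonds that the left-hand side lacks: C7-C9 forms and C2-C8 forms. C9-C8 drops to a single bond, and N1-C7 drops from a triple to a double bond. The charges drawn on N1 and C2 on the left-hand side are gone on the right-hand side. The changed group sits directly on C8 on each side: an alkene carbon on the left, and on the right a ring carbon bonded to C2 and C9, an atom whose bonds change.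

Only the medium changes; the reaction energies stay electronic and at B3LYP-D3(BJ)/def2-SVP; either member's reaction energy is a difference between the separate, relaxed molecules of the two sides: right-hand side less left-hand side; the same structures, those optimised in the gas phase, are used in both media; lower means more negative or less positive, and a lower member is named only where the two differ by more than 1.0 kcal/mol.

The methyl member has a reaction energy of -68.7 kcal/mol in the gas phase, the methoxy member one of -65.3 kcal/mol, so that the methyl member lies 3.4 kcal/mol lower.

In a conductor-like polarizable continuum model of toluene the methyl member shows a reaction energy of -68.5 kcal/mol, the methoxy member one of -65.3 kcal/mol: a difference of 3.2 kcal/mol, and the methyl member lies lower.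

The difference, the methoxy member's reaction energy less the methyl member's, is itself a reaction energy: that of a formal exchange, the methoxy member's reaction run forwards and the methyl member's run backwards.

The methyl member's reaction energy shifts by +0.2 kcal/mol between the gas phase and the conductor-like model of toluene; the methoxy member's shifts by 0.0 kcal/mol; the difference was +3.4 kcal/mol and becomes +3.2 kcal/mol: a change of 0.2 kcal/mol.

The count for this class covers 149 pairs built from 176 reactions: this change of medium shifts a reaction energy by 0.3 kcal/mol and the difference within a pair by 0.2 kcal/mol, median sizes; in eight pairs out of ten the difference changes by at most 0.3 kcal/mol; for the 115 pairs that can be ranked in the gas phase, the ranking in the conductor-like model of toluene is the same in 113, reversed in none and too close to call in 2; this pair is part of that count.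

If a further pair from the class is to be judged, take the difference as it stands in the gas phase and use that value in the conductor-like model of toluene: eight pairs out of ten stay within 0.3 kcal/mol; the ranking is kept in 113 of 115 ranked pairs; for a single reaction energy the median shift is 0.3 kcal/mol, above the difference's 0.2 kcal/mol yet under two times that; what is measured is the change of medium, not the error of the continuum model.

Held against that rule, this pair's difference changes by 0.2 kcal/mol, within the rule's 0.3 kcal/mol; in the gas phase as in the conductor-like model of toluene, the lower reaction energy belongs to the methyl member.

How often such an estimate holds was counted on some computed cases of the class; for further cases it may hold less often.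

B3LYP-D3(BJ)/def2-SVP puts the gas-phase reaction energies too high: on the same geometries ωB97M-V/def2-TZVP gives -74.9 kcal/mol for the methyl member and -72.9 kcal/mol for the methoxy member.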